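What changes between the two sides of this step, and what can I carry from it to a further step of the same class?

Start with the drawing, `c1cc(C2CC2)[c:4]([N:5]=[N+:2]=[N-:7])[n:6]c1>>c1cc(C2CC2)[c:4]2[n:5][n:2][n:7][n:6]2c1`. On the left stands one molecule, a pyridine ring with N6 as its ring nitrogen. C4, the ring carbon beside N6, bears an azide group, a chain of three nitrogens: N5 is attached to C4, N2 stands in the middle, and N7 is the free end. The ring carbon on the other side of C4 bears a cyclopropyl group. The drawing puts a formal plus charge on N2 and a formal minus charge on N7.

The step drawn here, read from left to right, is an azide-tetrazole ring closure.

The new bond is N6-N7: the free end of the chain closes onto the ring nitrogen. No bond breaks as drawn. A five-membered ring of four nitrogens and one carbon closes, made up of C4, N5, N2, N7 and N6, and it shares C4 and N6 with the six-membered ring. The right side is again one molecule, now bicyclic, with the same atoms as the left side. C4-N5, drawn single on the left, gains double-bond character. The product is drawn with no formal charges.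

A reaction energy here is the product side's energy less the reactant side's, taken between the reactant and the product, each at its lowest located minimum; the class is one in which one molecule becomes another; a single level serves throughout, B3LYP-D3(BJ)/def2-SVP in the gas phase, for geometries and harmonic frequencies too; 298.15 K, every species an ideal gas at 1 atm.

This step's reaction energy: -0.5 kcal/mol in electronic energy, 1.7 kcal/mol in free energy; the correction is +2.2 kcal/mol.

The number of molecules stays the same, so translation and nearly all rotation carry over: the entropy term alone comes to +1.8 kcal/mol; beside the entropy term stands +0.4 kcal/mol of zero-point energy and thermal enthalpy.

Over 14,077 computed steps of every class in which one molecule becomes another (up to 26 non-hydrogen atoms), the median of the corrections is 0.0 kcal/mol and four in five fall between -1.7 kcal/mol and +2.8 kcal/mol; for any such step of a class not counted here the electronic reaction energy stands as the estimate; margin 2.8 kcal/mol.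

The 401 steps counted for this class have their median correction at +2.2 kcal/mol, and four in five of the corrections lie between +1.9 kcal/mol and +2.7 kcal/mol; this step's own correction lies inside that range.

The reaction energy in free energy of a further step of this class is estimated by its electronic reaction energy plus 2.2 kcal/mol, the margin being 0.5 kcal/mol, as far as that range reaches from the median; the margins told here describe the correction's spread, not the reaction energy's accuracy.

On this step the coarser rule adds nothing: -0.5 kcal/mol against 1.7 kcal/mol computed, 2.2 kcal/mol apart, inside the coarser rule's margin of 2.8 kcal/mol.

The class's rule on this step: -0.5 kcal/mol plus 2.2 kcal/mol gives 1.7 kcal/mol, which is the computed value to the tenth; here the class's rule comes nearer. With the geometries unchanged, a better level, ωB97M-V/def2-TZVP, gives this step an electronic reaction energy of -6.2 kcal/mol. In free energy that makes -4.0 kcal/mol, which is downhill, not uphill.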